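The bonds to be made and broken are named by atom label on the reaction as drawn: `O=[N+]([O-])c1ccc(/[CH:4]=[CH:9]\[CH2:3][O:2][C:6](C(F)(F)F)=[NH:5])cc1>>O=[N+]([O-])c1ccc([C@@H:4]([NH:5][C:6](C(F)(F)F)=[O:2])[CH:9]=[CH2:3])cc1`. As drawn, from left to right, this step is a [3,3]-sigmatropic rearrangement of an allylic imidate to an amide (the Overman type). One bond forms and one breaks: N5-C4 is the new bond, and O2-C3 is lost. The reactant `[NH:5]=[C:6]([O:2][CH2:3]/[CH:9]=[CH:4]\c1ccc([N+](=O)[O-])cc1)C(F)(F)F` is a single open-chain molecule whose only ring is the benzene ring of its aryl group. Its reacting atoms run in a chain: N5, C6, O2, C3, C9, C4. N5 is an imine nitrogen that carries one hydrogen and is doubly bonded to C6. C6 bears the trifluoromethyl group and is singly bonded to O2, the oxygen that links it to C3. C3 is a methylene carbon bonded to O2 and C9. C9 and C4 are the two alkene carbons, each with one hydrogen, and C4 carries the aryl ring, whose nitro group stands para to the chain. The aryl ring and C3 are drawn cis across the C9-C4 double bond. The nitro group is drawn with its formal charges, plus on nitrogen and minus on one oxygen, and none of its bonds is among those that change. Four further bonds change order. C6-O2 rises to a double bond and N5-C6 drops to a single bond. C3-C9 rises to a double bond and C9-C4 drops to a single bond. At the saddle point the reacting atoms N5, C4, C9, C3, O2 and C6 form a ring of six atoms, in a chair shape. The product `[CH2:3]=[CH:9][C@H:4]([NH:5][C:6](=[O:2])C(F)(F)F)c1ccc([N+](=O)[O-])cc1` is new in its amide group, with C6 as the carbonyl carbon and N5 as the amide nitrogen, and in its terminal vinyl group; C4 now bears N5, the aryl ring, the vinyl group and one hydrogen, and is a stereocentre with one configuration drawn. Geometries from B3LYP-D3(BJ)/def2-SVP; on them electronic energies in the gas phase, barriers from the reactant at its lowest located minimum. 39.8 kcal/mol at B3LYP/def2-SVP, 34.6 kcal/mol at B3LYP-D3(BJ)/def2-SVP: this step's barrier moves by -5.2 kcal/mol between the two. Over 122 steps of the class, computed alike, that change has a median of -3.3 kcal/mol; its middle eight tenths run from -5.6 kcal/mol to -2.0 kcal/mol: this step lies inside that span. The barrier at B3LYP/def2-SVP with the class's median added came within 2.3 kcal/mol of the barrier at B3LYP-D3(BJ)/def2-SVP in eight of ten or more of these steps: allow for as much on a next step of the class. For this step too the sum came within the allowance: 36.5 kcal/mol, 1.9 kcal/mol from its barrier at B3LYP-D3(BJ)/def2-SVP; with nothing added the two barriers lie 5.2 kcal/mol apart; this step is itself among the 122 steps counted.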